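On seeing the structures, the forecaster thought of the trimethylsilyl group on its saturated ring carbon as the part that would move. The step as drawn is `C[Si:1](C)(C)[C@H:8]1[CH:2]=[CH:9][CH:5]=[C:4]1C(F)F>>C[Si:1](C)(C)[C@@:4]1(C(F)F)[CH:8]=[CH:2][CH:9]=[CH:5]1`. The step drawn here, read from left to right, is a [1,5]-sigmatropic shift of a silyl group around a cyclopentadiene ring.

The ring has five carbon atoms. In the reactant Si1 is bonded to C8, which also bears a hydrogen, and the difluoromethyl group is bonded to the neighbouring ring carbon C4. Si1-C8 breaks and Si1-C4 forms, and C4 then bears both groups. Within the ring, C4-C5 and C9-C2 drop to single bonds, while C8-C2 and C5-C9 rise to double bonds.

The forecaster pictured a single transition state with silicon bridging C8 and C4 at once. It expected the old and new bonds to silicon to be roughly symmetric, each stretched beyond a normal silicon-carbon single bond. The forecaster reasoned that silicon is large and polarizable and would accept a partially bonded arrangement. It argued that the ring at that point would resemble a cyclopentadienyl anion stabilised by the positively polarised silicon. The difluoromethyl group was thought to pull charge toward C4. That pull should make C4 a less willing partner for silicon, and it should also stabilise the delocalised ring as a whole. The forecaster judged the net effect on the barrier to be small, and it expected a slight increase from the new quaternary centre at C4. The forecaster concluded with a definite figure for the barrier. It guessed a figure for each of the two distances as well. The forecaster expected the bond to the more substituted C4 to be marginally longer than the bond to C8. The forecaster concluded that the transition state would be central.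

Now the calculation. In it the silicon begins with an Si1-C8 distance of 1.95 Å at the reactant end of the path and finishes with an Si1-C4 distance of 1.97 Å at the product end of the path. Between those ends lies an Si1-C8 distance of 2.20 Å at the transition state, and the forecast of 2.32 Å for Si1-C8 came out 0.12 Å too long, which counts as a hit. For the bond to C4 there is an Si1-C4 distance of 2.29 Å, and the forecast of 2.38 Å for Si1-C4 came out 0.09 Å too long, which counts as a hit. Si1-C8 at the transition state, 2.20 Å, is shorter than Si1-C4, 2.29 Å.

How far have the bonds come at this point? By bond order is meant the Wiberg bond order in the IAO basis, by charge the IAO charge, at B3LYP-D3(BJ)/def2-SVP. The two bonds to silicon appear as Si1-C8 with a bond order of 0.40 at the transition state and Si1-C4 with a bond order of 0.32. Among the ring bonds stand C8-C2 with a bond order of 1.34 and C5-C9 with a bond order of 1.43. The ring also carries C4-C5 with a bond order of 1.35 and C9-C2 with a bond order of 1.46. Si1-C8 has made 48% of its change in bond order, and Si1-C4 has made 43% of its change in bond order. The two forming and breaking bonds have made 46% of their change in bond order on average, and the structure has a synchronicity of 0.95 at the transition state. Si1-C8 and Si1-C4 are about equally far along at the transition state, and along the path Si1-C8 and Si1-C4 change together. The path runs in one stage. As to where the saddle lies between the two ends, the blind forecast that the transition state would be central holds: the saddle point is central.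

Three atoms can be compared between the reactant and the saddle point. For silicon the calculation reports Si1 with a charge of 1.12 e at the reactant end of the path and Si1 with a charge of 1.13 e at the transition state. The carbon that silicon leaves has C8 with a charge of -0.36 e at the reactant end of the path and C8 with a charge of -0.25 e at the transition state. The carbon that silicon reaches has C4 with a charge of -0.05 e at the reactant end of the path and C4 with a charge of -0.13 e at the transition state.

What remains is the height of the path. Unless something else is named, an energy here is an electronic energy at ωB97M-V/def2-TZVP on geometries from B3LYP-D3(BJ)/def2-SVP in the gas phase, and a barrier is counted from the minimum at the reactant end of the path. The calculation assigns the step a 1.5 kcal/mol reaction energy in electronic energy between the minima at the two ends of the path at ωB97M-V/def2-TZVP//B3LYP-D3(BJ)/def2-SVP in the gas phase. For the climb, the computed value is a barrier of 15.3 kcal/mol in electronic energy above the minimum at the reactant end of the path at ωB97M-V/def2-TZVP//B3LYP-D3(BJ)/def2-SVP in the gas phase. The blind forecast of 16.0 kcal/mol for the barrier in electronic energy above the minimum at the reactant end of the path at ωB97M-V/def2-TZVP//B3LYP-D3(BJ)/def2-SVP in the gas phase came out 0.7 kcal/mol too high, which counts as a hit.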